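Bonds to make and bonds to change: for these we put the ethyl reaction on the board, `CC[N-:4]/[N+:2](C)=[N:7]/C.C[C:6]#[C:5]Br>>CC[N:4]1[N:2](C)[N:7](C)[C:5](Br)=[C:6]1C`. N7-C5 forms and N4-C6 forms, and these two new bonds close a ring of five atoms. N7-N2 drops to a single bond, C5-C6 goes from a triple bond to a double bond, and nothing breaks as drawn. C5 carries the bromine and C6 the methyl group.

Now the second reaction. The partner `C[C:6]#[C:5]Br` is common to both, and the one group we change sits on N4. The ethyl member starts from `CC[N-:4]/[N+:2](C)=[N:7]/C`, the acetyl member from `C/[N:7]=[N+:2](\C)[N-:4]C(C)=O`. N4 is itself one end of the new bond N4-C6, which puts the change on an atom that gains a bond.

What does that group do to the barrier? And what does it do at the transition state, at N4-C6 and at N7-C5?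

One convention before any number: unless something else is named, an energy here is an electronic energy at ωB97M-V/def2-TZVP on geometries from B3LYP-D3(BJ)/def2-SVP in the gas phase, and a barrier is counted from the separated molecules. In the calculation, going from the acetyl member to the ethyl member raises the barrier in electronic energy above the separated molecules at ωB97M-V/def2-TZVP//B3LYP-D3(BJ)/def2-SVP in the gas phase by 6.5 kcal/mol, from 10.8 kcal/mol to 17.3 kcal/mol. For the same two reactions, the barrier in electronic energy above the separated molecules at B3LYP-D3(BJ)/def2-SVP in the gas phase for the acetyl member, 4.6 kcal/mol, is lower than that for the ethyl member, 12.7 kcal/mol.

Now we look at each transition state, with a second convention on the board: bond orders are Wiberg bond orders in the IAO basis and charges are IAO charges, at B3LYP-D3(BJ)/def2-SVP. The changed group stands on N4. The bond to ask about is N4-C6, and beside it N7-C5. Does either of them stand apart in one of the members? At the transition state of the acetyl member, N7-C5 and N4-C6 are about equally far along, with a synchronicity of 0.95 at the transition state of the acetyl member. And N7-C5 and N4-C6 are about equally far along at the transition state of the ethyl member, with a synchronicity of 1.00 at the transition state of the ethyl member. Placing both on the path, the transition state is early in both members. Across the pair, the two members are about the same in the mean share of their change in bond order that the two forming bonds have made, the charge on N4 and the charge on C5, all at the transition state.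

What differs, then? We start from where each reaction ends, at the ring products: the reaction energy in electronic energy between the separate, relaxed molecules of the two sides at ωB97M-V/def2-TZVP//B3LYP-D3(BJ)/def2-SVP in the gas phase for the ethyl member, -59.3 kcal/mol, is higher than that for the acetyl member, -69.5 kcal/mol. Next we go to the atoms that receive the new bonds. At the nitrogen end of N7-C5, the charge on N7 at the transition state of the ethyl member, -0.24 e, is more negative than that at the transition state of the acetyl member, -0.20 e. At the carbon end of N4-C6, the charge on C6 at the transition state of the ethyl member, -0.05 e, is more negative than that at the transition state of the acetyl member, 0.00 e.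

Does the charge on C6 go along with the barrier here?

In this pair the lower barrier in electronic energy above the separated molecules at ωB97M-V/def2-TZVP//B3LYP-D3(BJ)/def2-SVP in the gas phase goes with the less negative charge on C6 at the transition state.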